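`O[C@H:5]1[C@H]2C[O:4][C@H:7]21`

The bond to be made is C5-H7 and the bonds to be broken are C7-H7 and C5-C7, in the reaction `O[C@H:5]1[C@H]2C[O:4][C@H:7]21>>O[CH2:5][C@H]1C[O+:4]=[C-:7]1`. The class of this step gathers steps that start from one molecule, drawn from two public data sets and recomputed at one level, in each of which, as here, a carbon-hydrogen bond forms, a carbon-carbon bond breaks, a carbon-hydrogen bond breaks and a carbon-oxygen single bond becomes a double bond. Membership goes by the changing bonds and by which of them share an atom, not by what else the molecule bears; the largest member has 10 non-hydrogen atoms. The reactant is a bicyclic alcohol with five ring atoms. A three-membered carbon ring, made up of C5, C7 and one unlabelled methine carbon, shares the bond between C7 and that methine carbon with a four-membered ring that also holds a methylene carbon and O4. C5 bears the hydroxyl group and one hydrogen. C7 is bonded to O4, to C5, to the methine carbon and to H7, its one hydrogen. O4 is an ether oxygen, and its other neighbour is the methylene carbon. H7 is bonded to C7 in the reactant and to C5 in the product, and the loss of C5-C7 opens the three-membered ring. O4-C7 rises to a double bond. At the saddle point, three of the four named atoms form a ring, and the remaining one lies outside it. New in the product is a hydroxymethyl group on the methine carbon, with C5 bearing two hydrogens and the hydroxyl group. C7 now bears no hydrogen and a formal negative charge, and O4 bears a formal positive charge. B3LYP-D3(BJ)/def2-SVP for energies, geometries and harmonic frequencies alike, an ideal gas at 298.15 K and 1 atm; in this class one molecule passes through the saddle point, and barriers count from the minimum at the reactant end of the path. A Gibbs free energy of activation adds to the electronic barrier the changes in zero-point energy, thermal enthalpy and, times minus the temperature, entropy. In electronic energy the barrier is 56.2 kcal/mol, in free energy 52.7 kcal/mol: this step's correction comes to -3.5 kcal/mol. By itself the entropy term is -0.1 kcal/mol: on one molecule's way to the saddle point, translation and nearly all rotation stay as they were. The class is counted over 199 steps: their median correction is -4.2 kcal/mol, and four in five of them fall between -6.1 kcal/mol and -3.2 kcal/mol; the step told here lies inside that range. With only the electronic barrier of a further step in hand: take off 4.2 kcal/mol, keep 1.9 kcal/mol as margin; at least four of five counted steps lay inside. Checked on this step itself: 52.0 kcal/mol from the rule, 52.7 kcal/mol from the calculation, a distance of 0.7 kcal/mol, inside the margin.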